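`c1coc(-c2cc[c:1]([N:3]=[N+:6]=[N-:2])[n:7]c2)n1`

The azide group sits on C1 of a pyridine ring, the ring nitrogen N7 is the direct neighbour of C1, and an oxazole ring stands two bonds from N7 on the side away from C1, joined through its carbon between oxygen and nitrogen: `c1coc(-c2cc[c:1]([N:3]=[N+:6]=[N-:2])[n:7]c2)n1>>c1coc(-c2cc[c:1]3[n:3][n:6][n:2][n:7]3c2)n1`. The step drawn here, read from left to right, is an azide-tetrazole ring closure. The azide chain runs from C1 through N3 and N6 to N2; N6 carries the formal positive charge and N2 the formal negative one. In the reactant, N2 is bonded to N6 alone, and N7 has two ring carbons as its neighbours, one of them C1. The new bond is N7-N2, which joins the end of the chain to the pyridine nitrogen. C1, N3, N6, N2 and N7 then make up a five-membered ring, a tetrazole, fused to the six-membered ring through the shared atoms C1 and N7. C1-N3, a single bond in the reactant, gains double-bond character. N7 ends up with three ring neighbours: C1, N2 and the ring carbon on its other side. The product is drawn with no formal charges. Each barrier stands above the reactant at its lowest located minimum; the structures are the gas-phase ones throughout, and a solvent model is laid on them in single-point calculations; one level serves throughout, B3LYP-D3(BJ)/def2-SVP, and the energies are electronic. The barrier of this step is 20.8 kcal/mol in the gas phase, 19.7 kcal/mol in a conductor-like polarizable continuum model of acetonitrile: a change of -1.1 kcal/mol. Among the steps counted for the class, 414 in all, the same change of medium shifts the barrier by -1.2 kcal/mol in the median, and by -1.8 kcal/mol to -0.5 kcal/mol in eight of ten; this step, itself counted, lies within that span. With a further step of the class in view, to get the barrier in the conductor-like model of acetonitrile, take 1.2 kcal/mol off the one in the gas phase, plus or minus 0.7 kcal/mol, the farthest that the span runs from its median; that margin is on the change of medium alone; the margin of this class is larger than half of its median shift (0.7 kcal/mol against 1.2 kcal/mol): in eight of ten counted steps the barrier shifts the same way, by -1.8 kcal/mol at one end and -0.5 kcal/mol at the other. For the step at hand, 20.8 kcal/mol less 1.2 kcal/mol gives 19.6 kcal/mol; in the conductor-like model of acetonitrile the calculation finds 19.7 kcal/mol, so that 0.1 kcal/mol lies between the two, inside the margin; had nothing been taken off, 1.1 kcal/mol would lie between the two.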